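The drawn reaction `C[C@H:5]1[C:8](Oc2ccccc2)=[CH:1][CH2:3][S:9]1(=O)=O>>C/[CH:5]=[C:8](/Oc1ccccc1)[CH:1]=[CH2:3].O=[S:9]=O` places a methyl group and a hydrogen on C5 and a phenoxy group on the neighbouring C8. As drawn, from left to right, this step is a cheletropic loss of sulfur dioxide from a 3-sulfolene to a diene.

The reactant is a five-membered ring of four carbons and one sulfur. Two oxygens stand on the sulfur, each doubly bonded to it, and two ring carbons are attached to it. C5 is one of these carbons and is a stereocentre as drawn. C3 is the other, a methylene carbon with two hydrogens. Between them lie C8 and C1, joined by the one carbon-carbon double bond of the ring. C8 bears the phenoxy group through its oxygen and has no hydrogen, while C1 bears one hydrogen. No bond of the phenyl ring or of the methyl group changes.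

Two bonds break: C5-S9 and C3-S9. These are the two bonds that tie the sulfur to the ring, and the sulfur departs with its two oxygens as the separate molecule `O=S=O`. In the same step, C5-C8 rises to a double bond, C1-C3 rises to a double bond, and C8-C1 drops to a single bond. The organic product is the open-chain diene `[CH2:3]=[CH:1]/[C:8](=[CH:5]\C)Oc1ccccc1`. In it, C5 bears the methyl group, one hydrogen and a double bond to C8, C8 bears the phenoxy group, and C3 is a methylene end doubly bonded to C1.

The geometries come from B3LYP-D3(BJ)/def2-SVP; the barriers, electronic energies in the gas phase, count from the reactant at its lowest located minimum. 34.2 kcal/mol at M06-2X/def2-TZVP, 36.1 kcal/mol at ωB97M-V/def2-TZVP: this step's barrier moves by +1.9 kcal/mol between the two. Over 477 steps of the class, computed alike, that change has a median of +2.1 kcal/mol; its middle eight tenths run from +1.7 kcal/mol to +2.7 kcal/mol: this step lies inside that span. A next step of this class computed alike: its barrier at M06-2X/def2-TZVP plus the class's median, give or take 0.6 kcal/mol, is what to expect at ωB97M-V/def2-TZVP: it held in eight of ten or more of these steps. For this step the sum is 36.3 kcal/mol and the barrier at ωB97M-V/def2-TZVP 36.1 kcal/mol: 0.2 kcal/mol apart, within the allowance.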